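`O=S(=O)(c1ccccc1)[N:1]=[N+:9]=[N-:3].C1[CH:7]=[CH:6]1`

The ring in which the bonds change has five atoms, N1, N9 and N3 of the azide and C6 and C7 of the alkene, as the reaction is drawn: `O=S(=O)(c1ccccc1)[N:1]=[N+:9]=[N-:3].C1[CH:7]=[CH:6]1>>O=S(=O)(c1ccccc1)[N:1]1[N:9]=[N:3][C@H:6]2C[C@@H:7]12`. As drawn, from left to right, this step is a 1,3-dipolar cycloaddition of an azide to an alkene. N1 carries the sulfonyl group, with its phenyl ring, and C6 and C7 are the alkene carbons of a three-membered ring. Two bonds form, N1-C7 and N3-C6, and these close the new ring. C7-C6 drops to a single bond, and so does N1-N9. In the drawn product, the five-membered ring shares C7-C6 with the three-membered ring.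

How high is the barrier of this step? Is its height a single number, or does it move with the kind of energy quoted? What do other levels of theory give on the same geometries, and what does a continuum solvent do to the figure?

A convention comes before any number, and the one adopted for this discussion is the setting, unless another is named: electronic energy, ωB97M-V/def2-TZVP//B3LYP-D3(BJ)/def2-SVP, the gas phase, with a barrier measured from the separated molecules. For the saddle point, the calculation finds a 13.2 kcal/mol barrier at ωB97M-V/def2-TZVP//B3LYP-D3(BJ)/def2-SVP in the gas phase, in electronic energy, above the separated molecules.

The kinds of energy can now be taken in turn. Zero-point energy enters first, with a 14.3 kcal/mol barrier at ωB97M-V/def2-TZVP//B3LYP-D3(BJ)/def2-SVP in the gas phase, in electronic energy with zero-point energy, above the separated molecules. The enthalpy of activation is the difference in enthalpy between the transition state and the separated reactants. For this quantity the same saddle point has a 13.6 kcal/mol barrier at ωB97M-V/def2-TZVP//B3LYP-D3(BJ)/def2-SVP in the gas phase, in enthalpy, above the separated molecules. Free energy then enters with a 26.8 kcal/mol barrier at ωB97M-V/def2-TZVP//B3LYP-D3(BJ)/def2-SVP in the gas phase, in free energy (harmonic, 1 atm), above the separated molecules. The treatment of the low modes comes next, as a 27.0 kcal/mol barrier at ωB97M-V/def2-TZVP//B3LYP-D3(BJ)/def2-SVP in the gas phase, in free energy (low modes after Grimme, 1 atm), above the separated molecules. The standard state is the remaining choice. Here the saddle point has a 24.9 kcal/mol barrier at ωB97M-V/def2-TZVP//B3LYP-D3(BJ)/def2-SVP in the gas phase, in free energy (harmonic, 1 M), above the separated molecules, and beside it stands a 25.1 kcal/mol barrier at ωB97M-V/def2-TZVP//B3LYP-D3(BJ)/def2-SVP in the gas phase, in free energy (low modes after Grimme, 1 M), above the separated molecules.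

The level of theory is a separate question. On the same geometries, the barrier in electronic energy above the separated molecules in the gas phase, always with the saddle point and the minima on both sides as optimised at B3LYP-D3(BJ)/def2-SVP, comes to 7.8 kcal/mol at B3LYP-D3(BJ)/def2-SVP, 14.7 kcal/mol at B3LYP/6-31G(d), 6.1 kcal/mol at B3LYP-D3(BJ)/6-31G(d), 11.5 kcal/mol at ωB97X-D/def2-SVP and 13.2 kcal/mol at ωB97M-V/def2-TZVP. Each alternative can also be set against the level used for the geometry. For the first comparison, from B3LYP-D3(BJ)/def2-SVP to B3LYP/6-31G(d)//B3LYP-D3(BJ)/def2-SVP the barrier, counted from the separated molecules, rises by 6.9 kcal/mol; both barriers are in electronic energy in the gas phase. For the second, from B3LYP-D3(BJ)/def2-SVP to B3LYP-D3(BJ)/6-31G(d)//B3LYP-D3(BJ)/def2-SVP the barrier, counted from the separated molecules, falls by 1.7 kcal/mol; both barriers are in electronic energy in the gas phase. For the third, from B3LYP-D3(BJ)/def2-SVP to ωB97X-D/def2-SVP//B3LYP-D3(BJ)/def2-SVP the barrier, counted from the separated molecules, rises by 3.7 kcal/mol; both barriers are in electronic energy in the gas phase.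

The medium is the final variation on the saddle point. To begin with, at B3LYP-D3(BJ)/def2-SVP, in electronic energy, a conductor-like polarizable continuum model of acetonitrile in place of the gas phase moves the barrier, counted from the separated molecules, by 0.9 kcal/mol: the two values count as about the same. Next, at B3LYP-D3(BJ)/def2-SVP, in electronic energy, the SMD (solvation model based on density) continuum model of acetonitrile in place of the gas phase moves the barrier, counted from the separated molecules, by 0.1 kcal/mol: the two values count as about the same. Then at B3LYP-D3(BJ)/def2-SVP, in electronic energy, a conductor-like polarizable continuum model of toluene in place of the gas phase moves the barrier, counted from the separated molecules, by 0.6 kcal/mol: the two values count as about the same. Finally, at B3LYP-D3(BJ)/def2-SVP, in electronic energy, the SMD (solvation model based on density) continuum model of toluene in place of the gas phase moves the barrier, counted from the separated molecules, by 0.0 kcal/mol: the two values count as about the same.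

The step leads on to the product. The calculation reaches a -47.1 kcal/mol reaction energy at B3LYP-D3(BJ)/def2-SVP in the gas phase, in electronic energy, between the minima at the two ends of the path. The path ends with a -51.0 kcal/mol reaction energy at ωB97M-V/def2-TZVP//B3LYP-D3(BJ)/def2-SVP in the gas phase, in electronic energy, between the minima at the two ends of the path.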